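`Fc1ccccc1[C:4]#[N+:5][S-:1].FC(F)(F)[C:2]#[CH:8]>>Fc1ccccc1-[c:4]1[n:5][s:1][cH:8][c:2]1C(F)(F)F`

`C1CC([C:4]#[N+:5][S-:1])C1.FC(F)(F)[C:2]#[CH:8]>>FC(F)(F)[c:2]1[c:4](C2CCC2)[n:5][s:1][cH:8]1`

Taken from left to right as drawn, the one reaction is a 1,3-dipolar cycloaddition of a nitrile sulfide to an alkyne and so is the other.

The single change between the two structures is the group on C4: a 2-fluorophenyl ring in the 2-fluorophenyl member, a cyclobutyl ring in the cyclobutyl member. The left-hand side of each reaction holds two separate molecules. One is the nitrile sulfide, `Fc1ccccc1[C:4]#[N+:5][S-:1]` in the 2-fluorophenyl member and `[S-:1][N+:5]#[C:4]C1CCC1` in the cyclobutyl member, with the chain C4, N5, S1, a triple bond C4-N5, a formal positive charge on N5 and a formal negative charge on S1. The other, in both members, is the alkyne `[CH:8]#[C:2]C(F)(F)F`, with a triple bond C2-C8, the trifluoromethyl group on C2 and a hydrogen on C8. The right-hand side holds one molecule, `Fc1ccccc1-[c:4]1[n:5][s:1][cH:8][c:2]1C(F)(F)F` in the 2-fluorophenyl member and `FC(F)(F)[c:2]1[cH:8][s:1][n:5][c:4]1C1CCC1` in the cyclobutyl member, built around a five-membered ring of C4, N5, S1, C8 and C2. Its two new bonds are C4-C2 and S1-C8. No pair of atoms loses its connection: C4-N5 and C2-C8 remain as ring bonds, neither of them drawn triple any more, and the formal charges on N5 and S1 are gone. The changed group sits directly on C4 on both sides, and C4 is an atom whose bonds change. In the ring on the right-hand side, that group stands on the atom joined to N5 and C2. The fluorine of the 2-fluorophenyl member lies further off, on the ring carbon next to the one bonded to C4.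

In the solvent model no structure is relaxed again: reactants and products stand as optimised in the gas phase; either member's reaction energy is a difference between the separate, relaxed molecules of the two sides: right-hand side less left-hand side; the reaction energies compared are electronic ones, from the single level B3LYP-D3(BJ)/def2-SVP; reaction energies are ranked with their signs, the more negative being the lower, and not ranked at 1.0 kcal/mol or less apart. In the gas phase the 2-fluorophenyl member shows a reaction energy of -84.1 kcal/mol, the cyclobutyl member one of -88.2 kcal/mol; the two differ by 4.1 kcal/mol, with the cyclobutyl member the lower. In a conductor-like polarizable continuum model of toluene the reaction energy of the 2-fluorophenyl member is -82.8 kcal/mol and that of the cyclobutyl member -85.5 kcal/mol; the two differ by 2.7 kcal/mol, with the cyclobutyl member the lower. On paper, the cyclobutyl member's reaction forwards and the 2-fluorophenyl member's backwards add up to an exchange, whose energy is the cyclobutyl member's reaction energy less the 2-fluorophenyl member's. On going from the gas phase to the conductor-like model of toluene the reaction energy of the 2-fluorophenyl member shifts by +1.3 kcal/mol, the one of the cyclobutyl member by +2.7 kcal/mol; with its sign, the difference is -4.1 kcal/mol before and -2.7 kcal/mol after the change, 1.4 kcal/mol apart. The count for this class covers 363 pairs built from 281 reactions: the median shift of a reaction energy is 1.8 kcal/mol in size, the median change of a difference 0.2 kcal/mol; eight in ten differences change by 0.6 kcal/mol or less; a lower member can be named in the gas phase in 186 pairs: in the conductor-like model of toluene the same member is lower in 176, the other in none, and the call is too close in 10; this pair was itself counted. On a further pair from this class, carry the difference in the gas phase over unchanged; eight times out of ten the difference in the conductor-like model of toluene lies within 0.6 kcal/mol of that; the lower member stays the lower in 176 of 186 pairs that can be ranked; the 0.2 kcal/mol of a difference compares with 1.8 kcal/mol for a reaction energy on its own: at least double; whether the continuum model is right in itself, these counts do not say. In this pair the difference changes by 1.4 kcal/mol, outside the rule's 0.6 kcal/mol; the cyclobutyl member stays the lower member, in the gas phase and in the conductor-like model of toluene.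

How often such an estimate holds was counted on some computed cases of the class; for further cases it may hold less often.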